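Two bonds change in `CC(OC(=O)N1CCC(CC1)Oc1nc[n:2]c2n(nnc21)-c1ccc(S(=O)(=O)C)cc1)(C)C.[CH3:5][Br:6]>>C1CC(CCN1C(OC(C)(C)C)=O)Oc1nc[n+:2](c2n(-c3ccc(cc3)S(=O)(=O)C)nnc12)[CH3:5].[Br-:6]`: N2-C5 and C5-Br6. N2-C5 forms between the ring nitrogen N2 and the methyl carbon C5, and C5-Br6 breaks, so bromine appears as bromide on the right. Both reactants are neutral as drawn. In the product N2 carries the methyl group and a formal positive charge, and Br6 carries a formal negative charge. The piperidine ring and the methylsulfonyl-bearing benzene ring of the substrate are drawn the same on both sides.

The change drawn is a halide displacement at carbon by a pyridine-type ring nitrogen.

Three questions stand open. How high is the barrier of this step? How does that height depend on the kind of energy quoted? And from where is it counted?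

For the height, barriers start from the isolated molecules, as gas-phase electronic energy, except where stated. Both geometries and energies were obtained with a neural network potential named OrbMol v2. The calculation assigns the step a barrier that comes to 29.3 kcal/mol in electronic energy above the separated molecules. The barrier is that of one initial conformer.

What happens to the number when the kind of energy changes? The next kind available here is free energy. The treatment of low modes after Grimme gives each vibration an entropy between that of a harmonic oscillator and that of a free rotor, nearer the rotor the softer the vibration, while zero-point energy and enthalpy stay harmonic. On the scale of free energy (1 atm, 298 K, low modes treated after Grimme), the barrier from the separated molecules stands 12.0 kcal/mol above its value in electronic energy. As a figure of its own, the step has a barrier that comes to 41.3 kcal/mol in free energy above the separate molecules.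

What remains is the zero of the count. The substrate and the bromomethane are two molecules, and they offer two zeros for one saddle point. Returning to the bare energies, the same saddle point shows a barrier that comes to 34.8 kcal/mol in electronic energy above the complex of the two partners. The electronic barrier is 5.5 kcal/mol higher from the two partners' complex than from the separate molecules. The free-energy counterpart is a barrier that comes to 35.2 kcal/mol in free energy above the complex of the two partners. The potential approximates ωB97M-V in def2-TZVPD.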